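Question: what does the step `O=[C:5]1[CH:6]=[CH:7][C@@H:3]1C1OCCO1>>O=[C:5]=[CH:6]/[CH:7]=[CH:3]/C1OCCO1` do to the bonds of its reactant, and what sits at the atoms that react?

Answer: in the reactant `O=[C:5]1[CH:6]=[CH:7][C@@H:3]1C1OCCO1`, C3 bears the dioxolane group and one hydrogen, and next to it C5 bears the carbonyl oxygen. As drawn, from left to right, this step is an electrocyclic ring opening of a cyclobutenone to a vinylketene. The reactant is a cyclic ketone whose carbocyclic ring holds a drawn double bond between C6 and C7, and C3 is its stereocentre in that ring. The product `O=[C:5]=[CH:6]/[CH:7]=[CH:3]/C1OCCO1` is an open chain, with the oxygen on C5 at one end and the dioxolane group on C3 at the other. One bond is lost outright: C5-C3 breaks, and the ring opens between the carbonyl carbon and the carbon that bears the dioxolane group. No new pair of atoms is joined anywhere in the step. The other drawn changes are changes of bond order along the chain. C5-C6 rises to a double bond, which leaves C5 with two double bonds, one to oxygen and one to C6. C7-C3 rises to a double bond, drawn trans, with C6 and the dioxolane group on opposite sides. C6-C7 drops to a single bond. C3 ends as an alkene carbon that still bears one hydrogen, and its stereocentre is gone.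

Energies, geometries and harmonic frequencies alike come from B3LYP-D3(BJ)/def2-SVP, gas phase; each reaction energy is the difference between the reactant and the product, each at its lowest located minimum: what the product side has, less what the reactant side has; in this class one molecule becomes another; 298.15 K, every species an ideal gas at 1 atm. The electronic reaction energy of this step, -4.8 kcal/mol, becomes -7.0 kcal/mol in free energy: the correction amounts to -2.2 kcal/mol. The number of molecules stays the same, so translation and nearly all rotation carry over: the entropy term alone comes to -1.7 kcal/mol; the remaining -0.5 kcal/mol of the correction comes from zero-point energy and thermal enthalpy. Class aside, over 14,077 computed steps in which one molecule becomes another, none larger than 26 non-hydrogen atoms, the corrections have their median at 0.0 kcal/mol; -1.7 kcal/mol to +2.8 kcal/mol holds four in five; a step of an unknown class can go by its electronic reaction energy alone, give or take 2.8 kcal/mol. In this class by itself 919 steps are counted: a median correction of -1.8 kcal/mol, with four in five from -2.7 kcal/mol to -0.9 kcal/mol; the step told here stands inside that range. Knowing the class sharpens the estimate: take 1.8 kcal/mol off the electronic reaction energy of a further step to reach the one in free energy, margin 0.9 kcal/mol (how far that range reaches from its median); it is the correction's spread that the margin measures: how accurate the reaction energy is at this level is another matter. On this step the coarser rule adds nothing: -4.8 kcal/mol against -7.0 kcal/mol computed, 2.2 kcal/mol apart, inside the coarser rule's margin of 2.8 kcal/mol. With the class known, -4.8 kcal/mol less 1.8 kcal/mol comes to -6.6 kcal/mol, which leaves 0.4 kcal/mol to the computed -7.0 kcal/mol, inside the class's margin of 0.9 kcal/mol; on this step the class's rule is the closer of the two.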